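Let us begin with what the forecaster has in front of it: the two structures, the bonds that change, the level and the medium. What it does not have is any computed number, neither an energy nor a distance, so everything it says has to come from the drawing. We put the step on the board: `[CH:1]#[N+:4][CH2-:6].CC(C)[C:9]#[C:7]C>>CC(C)[C:9]1=[C:7](C)[CH:1]=[N:4][CH2:6]1`. The step drawn here, read from left to right, is a 1,3-dipolar cycloaddition of a nitrile ylide to an alkyne. To name the two sides, partner A is `[CH:1]#[N+:4][CH2-:6]`, which bears C1, N4 and C6, and partner B is `C[C:7]#[C:9]C(C)C`, which bears C7 and C9.

Let us read the drawing slowly. C1 carries one hydrogen and a triple bond to N4, N4 is bonded to C6, and C6 is a methylene carbon with the formal negative charge. On the other molecule C7 carries a methyl group and C9 an isopropyl group, with a triple bond between them. Two new bonds must form, C1-C7 and C6-C9. The product as drawn holds a five-membered ring.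

Now the forecaster's line of thought. The forecaster reasoned that this dipole would have a small frontier gap and a linear backbone that bends only slightly, and it thought this would keep the barrier down. The forecaster reasoned that the alkyne would donate from its pi system into the methine end C1, which it took for the electrophilic end, probably mistakenly, since in a simple nitrile ylide that carbon is usually the nucleophilic end. From that it expected C1-C7 to be the shorter forming bond at the transition state. The forecaster judged that C6-C9 would stay longer, since the alkyne should offer the carbanionic end C6 little pull and the isopropyl group on C9 should hold it away. The forecaster concluded that a strongly exothermic ring closure from a high-energy dipole should give an early transition state.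

So we go to the saddle point and take the forming bonds one at a time. The optimised structure has a C1-C7 distance of 2.46 Å at the transition state. The forecast of 2.25 Å for C1-C7 came out 0.21 Å too short. For the other new bond the calculation has a C6-C9 distance of 2.43 Å. The forecast of 2.45 Å for C6-C9 came out 0.02 Å too long, which counts as a hit. For scale, the finished ring has a C1-C7 distance of 1.48 Å at the product end of the path and a C6-C9 distance of 1.51 Å.

How far have these bonds come at the saddle point? By bond order is meant the Wiberg bond order in the IAO basis, by charge the IAO charge, at B3LYP-D3(BJ)/def2-SVP. The saddle point carries a bond order of 0.21 for C1-C7 at the transition state and a bond order of 0.22 for C6-C9. We also look at C7-C9 and N4-C6, where the structure has a bond order of 2.57 for C7-C9 and a bond order of 1.47 for N4-C6. Along the path C6-C9 and C1-C7 change together, and along the path the bonds change in one stage. Measured against the whole change, C1-C7 stands at 19% of its change in bond order at the transition state and C6-C9 stands at 21% of its change in bond order. The two forming bonds have made 20% of their change in bond order on average. The blind forecast that the transition state would be early holds: this is an early transition state.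

Next we ask about the electrons between the partners. At the saddle point, partner A has given up 0.07 e of charge at the transition state, and partner B has taken up 0.07 e of charge at the transition state. The forecaster's guess that the alkyne would be the donor does not hold for the net flow of charge. For the separated molecules, the gap from the HOMO of partner B to the LUMO of partner A at B3LYP-D3(BJ)/def2-SVP, 6.3 eV, is smaller than the gap from the HOMO of partner A to the LUMO of partner B at B3LYP-D3(BJ)/def2-SVP, 7.0 eV.

Now we can turn to the energies. Unless something else is named, barriers are counted from the separated molecules and given in electronic energy, in the gas phase, at ωB97M-V/def2-TZVP//B3LYP-D3(BJ)/def2-SVP. We split the saddle point into the work of deforming each partner and the interaction between the deformed pair. The 11.2 kcal/mol of electronic energy to distort partner A, the 9.5 kcal/mol of electronic energy to distort partner B and the electronic interaction energy of -10.6 kcal/mol between them add up to the barrier of 10.1 kcal/mol in electronic energy above the separated molecules at B3LYP-D3(BJ)/def2-SVP in the gas phase. The whole step, from one side of the arrow to the other, comes with a reaction energy that comes to -92.7 kcal/mol between the separate, relaxed molecules of the two sides, in electronic energy at ωB97M-V/def2-TZVP//B3LYP-D3(BJ)/def2-SVP in the gas phase.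

A continuum around the molecules is the next thing to try. The barrier, counted from the separated molecules, rises by 1.6 kcal/mol on the way from the gas phase into the SMD (solvation model based on density) continuum model of toluene, at B3LYP-D3(BJ)/def2-SVP, in electronic energy. The barrier, counted from the separated molecules, rises by 2.3 kcal/mol on the way from the gas phase into the SMD (solvation model based on density) continuum model of acetonitrile, at B3LYP-D3(BJ)/def2-SVP, in electronic energy.

We finish by setting the functionals side by side for the height of the climb. The barrier in electronic energy above the separated molecules in the gas phase, always with the saddle point and the minima on both sides as optimised at B3LYP-D3(BJ)/def2-SVP, comes to 10.1 kcal/mol at B3LYP-D3(BJ)/def2-SVP, 14.8 kcal/mol at B3LYP/6-31G(d), 13.3 kcal/mol at M06-2X/def2-TZVP, 12.5 kcal/mol at ωB97X-D/def2-SVP and 12.5 kcal/mol at ωB97M-V/def2-TZVP. The blind forecast of 9.0 kcal/mol for the barrier in electronic energy above the separated molecules at ωB97M-V/def2-TZVP//B3LYP-D3(BJ)/def2-SVP in the gas phase came out 3.5 kcal/mol too low.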